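`C[C:1]1(C)[O:3][CH:7]=[C:5]1c1c(F)c(F)c(F)c(F)c1F`

Two methyl groups sit on C1 of `C[C:1]1(C)[O:3][CH:7]=[C:5]1c1c(F)c(F)c(F)c(F)c1F`, and a pentafluorophenyl group sits on C5. Five fluorine atoms fill every open position of that six-membered carbon ring, including both positions next to its point of attachment. C7 carries a single hydrogen and is doubly bonded to C5. O3 joins C1 to C7 through two single bonds, and C1 is singly bonded to C5. The molecule contains one four-membered ring made of three carbon atoms and one oxygen atom. Neither C1 nor C5 carries a hydrogen of its own. O3-C1 breaks, and the four-membered ring opens to `C[C:1](C)=[C:5](c1c(F)c(F)c(F)c(F)c1F)[CH:7]=[O:3]`, an open-chain aldehyde with a pentafluorophenyl substituent. O3-C7 rises to a double bond, and C7 becomes the aldehyde carbon. C5-C1 rises to a double bond, and C7-C5 drops to a single bond. C1 and C5 are now the two carbon atoms of a new alkene, in which C5 bears the aldehyde carbon.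

The numbers of 58 reactions of our own computing, each, as drawn, a four-electron ring opening of a 2H-oxete, stand together on a card (a summary in numbers, counted over reactions of one class) of this reaction's class; without exception they start from 2H-oxete, 3-methyl-2H-oxete, or a 2,2-dimethyl-2H-oxete with a group at position 3. Energies are electronic energies at ωB97M-V/def2-TZVP//B3LYP-D3(BJ)/def2-SVP in the gas phase; a barrier counts from the minimum at the reactant end of the path. The card's barriers: median 27.9 kcal/mol; eight in ten from 25.6 kcal/mol to 30.1 kcal/mol. Tried on its own members, each left out in turn, the median of the others misses the calculated barrier by 1.4 kcal/mol on the mean; 76% of these estimates lie within two kcal/mol. Without this reaction in the count the card's median, its estimate, is 28.0 kcal/mol. The barrier that the calculation finds for this reaction is 27.4 kcal/mol. The range of eight in ten of the card's barriers has this one inside it. The estimate stands 0.6 kcal/mol too high, which is smaller than the 1.4 kcal/mol that the card errs by on the mean. At the saddle point, O3-C1 spans 2.06 Å to 2.12 Å over the card's middle eight tenths, is estimated at 2.09 Å and calculated at 2.11 Å.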